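I begin with the drawing the forecaster saw: `N#Cc1ccc([CH:2]=[CH2:9])cc1.C[C:1](=[O:5])[O:6][OH:7]>>N#Cc1ccc([C@H:2]2[CH2:9][O:7]2)cc1.C[C:1]([OH:5])=[O:6]`.

The forecaster thought that the alkene would be the target of electrophilic attack.

The step drawn here, read from left to right, is an epoxidation of an alkene by a peracid (the Prilezhaev reaction).

Partner A is `[CH2:9]=[CH:2]c1ccc(C#N)cc1`, which bears C2 and C9, and partner B is `C[C:1](=[O:5])[O:6][OH:7]`, which bears C1, H7, O5, O6 and O7.

I read the structures before anything else. Partner A has a benzene ring with two substituents opposite each other, the cyano group and the alkene. C2 is the alkene carbon bonded to the ring, and C9 is the methylene end. In partner B, C1 carries a methyl group, the carbonyl oxygen O5 and the peroxide oxygen O6. O6 is joined to O7, and O7 carries H7.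

Now the right-hand side. One product holds a three-membered ring with one oxygen and two carbons. The other product is a carboxylic acid. C9-O7 and C2-O7 form, H7-O5 forms, and O7-H7 and O7-O6 break. So three bonds form and two break. I keep that list in front of me.

Next I retell the forecast. The forecaster reasoned that the aryl ring would normally speed up oxygen transfer. It reasoned that the cyano group would pull electron density out of the ring and hence out of the alkene. That should make the alkene a poorer nucleophile than the plain compound without the cyano group. The forecaster judged the peracid a moderate oxidant. The barrier was expected to lie above that of an electron-rich alkene and below that of a strongly deactivated one.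

Next, geometry. The forecaster expected the proton transfer to lag the oxygen transfer. H7 should stay largely bonded to O7, and its distance to O5 should still be long. The forecaster pictured O7-O6 as appreciably stretched but far from broken. The new carbon-oxygen bonds should still be long, and the peroxide bond should be only partly cleaved. The forecaster concluded that the transition state would lie on the early side of the path.

I leave the forecast there and open the calculation. Energy comes first. Unless something else is named, an energy here is an electronic energy with zero-point energy at PBE0-D3(BJ)/def2-TZVP on geometries from B3LYP-D3(BJ)/def2-SVP in the gas phase and a barrier is counted from the complex of the two partners.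

I want the cost of the climb split by partner. The 2.4 kcal/mol of electronic energy to distort partner A, the 25.6 kcal/mol of electronic energy to distort partner B and the electronic interaction energy of -14.8 kcal/mol between them add up to the barrier of 13.2 kcal/mol in electronic energy above the separated molecules at B3LYP-D3(BJ)/def2-SVP in the gas phase.

The height I came for is a barrier that comes to 21.6 kcal/mol above the complex of the two partners, in electronic energy with zero-point energy at PBE0-D3(BJ)/def2-TZVP//B3LYP-D3(BJ)/def2-SVP in the gas phase.

The blind forecast of 17.0 kcal/mol for the barrier in electronic energy with zero-point energy above the complex of the two partners at PBE0-D3(BJ)/def2-TZVP//B3LYP-D3(BJ)/def2-SVP in the gas phase proved 4.6 kcal/mol too low.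

For the whole step I note a reaction energy of -50.5 kcal/mol between the minima at the two ends of the path, in electronic energy with zero-point energy at PBE0-D3(BJ)/def2-TZVP//B3LYP-D3(BJ)/def2-SVP in the gas phase.

I move to the hydrogen now. The path opens with O7-H7 at 0.99 Å at the reactant end of the path, and then comes O7-H7 at 1.01 Å at the transition state. The receiving oxygen is the next place to look. The calculation has H7-O5 at 1.64 Å.

The forecast of 1.65 Å for H7-O5 proved 0.01 Å too long, which counts as a hit.

I go on to the peroxide link. Its story opens with O7-O6 at 1.43 Å at the reactant end of the path, and then comes O7-O6 at 1.82 Å at the transition state.

The forecast of 1.87 Å for O7-O6 proved 0.05 Å too long, which counts as a hit.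

The two carbons are next. C9-O7 at the transition state, 1.90 Å, is shorter than C2-O7, 2.31 Å. The finished ring has C9-O7 at 1.43 Å at the product end of the path and C2-O7 at 1.43 Å.

Lengths are done, and I need a convention for the rest. The charges are IAO charges and the bond orders are of Wiberg's kind, in the IAO basis, at B3LYP-D3(BJ)/def2-SVP.

Where does the charge go? Partner A has given up 0.28 e of charge at the transition state, and partner B has taken up 0.28 e of charge at the transition state. I check O6 at two points: O6 with a charge of -0.15 e at the reactant end of the path and O6 with a charge of -0.32 e at the transition state.

And the orbitals? The gap from the HOMO of partner B to the LUMO of partner A at B3LYP-D3(BJ)/def2-SVP, 5.7 eV, is smaller than the gap from the HOMO of partner A to the LUMO of partner B at B3LYP-D3(BJ)/def2-SVP, 6.4 eV.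

Now the bonds themselves. The bond order of C2-O7 at the transition state, 0.20, is smaller than that of C9-O7, 0.41, and the bond order of O7-H7 at the transition state, 0.72, is larger than that of O7-O6, 0.52. The alkene link shows a C9-C2 bond order of 1.46 at the transition state. Around C1 I read an O6-C1 bond order of 1.30 and a C1-O5 bond order of 1.59.

What about the course of the path? Along the path the bonds change in one stage. Along the path C2-O7 lags behind C9-O7, and along the path O7-O6 changes before H7-O5. Along the path H7-O5 and O7-H7 change together.

How far has each bond come? C9-O7 has covered 44% of the way to its product bond order at the transition state, and C2-O7 has covered 21% of the way to its product bond order. O7-O6 has covered 47% of the way to its product bond order. H7-O5 has covered 13% of the way to its product bond order, and O7-H7 has covered 9% of the way to its product bond order. The several forming and breaking bonds have made 27% of their change in bond order on average.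

The blind forecast that the transition state would be early holds: this is an early transition state.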